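`Fc1cc(F)cc(/[CH:8]=[S+:9]/[O-:6])c1.FC(F)(F)[C:1]#[CH:7]>>Fc1cc(F)cc([C@H:8]2[S:9][O:6][CH:7]=[C:1]2C(F)(F)F)c1`

`CC(C)/[CH:8]=[S+:9]/[O-:6].FC(F)(F)[C:1]#[CH:7]>>CC(C)[C@H:8]1[S:9][O:6][CH:7]=[C:1]1C(F)(F)F`

The two reactions drawn here belong to one class: read from left to right, each is a 1,3-dipolar cycloaddition of a sulfine (a thiocarbonyl oxide) to an alkyne.

The two structures differ at a single position, the group on C8: a benzene ring bearing two fluorines, each meta to C8, in the 3,5-difluorophenyl member, and a branched three-carbon alkyl group, bound through its central carbon, in the isopropyl member. In each member the sulfine has C8, carrying that group and one hydrogen, double-bonded to S9, and S9 bonded to O6; S9 bears a formal positive charge and O6 a formal negative charge. The alkyne is the same molecule in both members: C1 and C7 are joined by a triple bond, C1 bears a trifluoromethyl group and C7 bears a hydrogen. In both reactions two bonds form, C8-C1 and O6-C7. C8-S9 drops to a single bond, and C1-C7 is reduced to a double bond. The varied group stands directly on C8, a reacting atom and one end of the new bond to C1. Each product is a neutral five-membered ring of C8, S9, O6, C7 and C1, with sulfur and oxygen adjacent and a double bond between C1 and C7. In that ring C8 is a stereocentre, drawn in one configuration, bearing a hydrogen and the varied group.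

The kind of energy and the medium stay the same throughout: electronic energy, in the gas phase; both levels use one set of geometries, optimised at B3LYP-D3(BJ)/def2-SVP; gaps of 1.0 kcal/mol or less are left uncalled; both members' barriers are counted from the separated molecules.

At B3LYP-D3(BJ)/def2-SVP, the 3,5-difluorophenyl member has a barrier of 4.8 kcal/mol and the isopropyl member one of 5.0 kcal/mol: 0.2 kcal/mol apart, and so too close to call.

At ωB97M-V/def2-TZVP the barrier is 14.9 kcal/mol for the 3,5-difluorophenyl member and 16.2 kcal/mol for the isopropyl member: the two lie 1.3 kcal/mol apart, and the 3,5-difluorophenyl member has the lower barrier.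

Between B3LYP-D3(BJ)/def2-SVP and ωB97M-V/def2-TZVP the two barriers move by +10.1 kcal/mol (the 3,5-difluorophenyl member) and +11.2 kcal/mol (the isopropyl member): the gap (the isopropyl member's barrier less the 3,5-difluorophenyl member's) goes from +0.2 kcal/mol to +1.3 kcal/mol and so moves by 1.1 kcal/mol.

Taking the counted pairs of the class together, 562 pairs of 457 reactions, the same change of level moves a barrier by 10.3 kcal/mol in the median and a pair's gap by 0.5 kcal/mol, sizes without sign; eight of ten gaps move by 1.1 kcal/mol or less; among the 276 pairs with a called gap at B3LYP-D3(BJ)/def2-SVP the order is the same at ωB97M-V/def2-TZVP for 214, the other way round for none and too close to call for 62; the count takes in this pair too.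

For a further pair of this class, what the gap is at B3LYP-D3(BJ)/def2-SVP serves as the estimate at ωB97M-V/def2-TZVP, and eight of ten stay within 1.1 kcal/mol of that; a barrier by itself moves by 10.3 kcal/mol in the median, at least twice as far as a gap (0.5 kcal/mol); the 1.1 kcal/mol comes from the spread of the gaps' moves and says nothing of the error of either level.

The gap of this pair moves by 1.1 kcal/mol, which lies within the 1.1 kcal/mol that covers eight cases of ten; at B3LYP-D3(BJ)/def2-SVP the two are too close to call; at ωB97M-V/def2-TZVP the 3,5-difluorophenyl member has the lower barrier.

How often such an estimate holds was counted on some computed cases of the class; for further cases it may hold less often.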